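`C/[N+:9]([CH2-:1])=[CH:3]/C#N.C[Se][CH:6]=[CH2:5]`

Look first at what you can read off the two partners as drawn. The ylide `[CH2-:1]/[N+:9](C)=[CH:3]\C#N` is common to both reactions. C1 is a bare methylene end with the formal negative charge, N9 carries a methyl group and the formal positive charge, and C3 carries the cyano group. The alkene partner has a bare methylene end at C5 and one group on C6. What changes from one reaction to the other? Only that group: a methylseleno group in `[CH2:5]=[CH:6][Se]C` and a cyclopropyl group in `[CH2:5]=[CH:6]C1CC1`. Two bonds form, C3-C6 and C1-C5. The varied group therefore sits directly on an atom that gains a bond. Both members go through an endo transition state.

What would you expect from the structures alone? The forecaster reasoned that the cyano group would pull electron density from the ylide. It reasoned that negative character should build on C6 at the transition state. A large, soft selenium atom on C6 was expected to handle that charge well, and its lone pairs should help the alkene donate to the ylide. The forecaster judged the cyclopropyl ring a mild donor that would do less for the transition state. The forecaster concluded that the methylseleno member would have the lower barrier, and it guessed a size for the gap as well.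

What follows is electronic energy at ωB97M-V/def2-TZVP on geometries from B3LYP-D3(BJ)/def2-SVP in the gas phase wherever nothing else is named, with each barrier counted from the separated molecules. The blind forecast that the methylseleno member would have the lower barrier holds: the barrier in electronic energy above the separated molecules at ωB97M-V/def2-TZVP//B3LYP-D3(BJ)/def2-SVP in the gas phase for the methylseleno member, 1.3 kcal/mol, is lower than that for the cyclopropyl member, 3.7 kcal/mol. As to size, the blind forecast of 2.5 kcal/mol for the gap by which the methylseleno member would lie below the other, both barriers taken in electronic energy above the separated molecules at ωB97M-V/def2-TZVP//B3LYP-D3(BJ)/def2-SVP in the gas phase, came out 0.1 kcal/mol too large, which counts as a hit.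

What does the swap of groups do to the barrier? The barrier in electronic energy above the separated molecules at ωB97M-V/def2-TZVP//B3LYP-D3(BJ)/def2-SVP in the gas phase of the methylseleno member lies 2.4 kcal/mol below that of the cyclopropyl member.

Now look inside each transition state. By bond order is meant the Wiberg bond order in the IAO basis, at B3LYP-D3(BJ)/def2-SVP. The group stands on C6. Begin with C3-C6, the bond that forms at that carbon, and then take C1-C5. Read the two distances in each member side by side: C1-C5 at the transition state of the methylseleno member, 2.27 Å, is shorter than C3-C6, 2.54 Å, and C3-C6 at the transition state of the cyclopropyl member, 2.54 Å, is longer than C1-C5, 2.26 Å.

How do the two members compare, bond by bond? The two members are about the same in the C3-C6 distance, the C1-C5 distance, the share of its change in bond order that C3-C6 has made and the share of its change in bond order that C1-C5 has made, all at the transition state. And where on the path does the saddle point sit? The transition state is early in both members.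

Where does the step end? The methylseleno member comes to a reaction energy of -63.1 kcal/mol in electronic energy between the separate, relaxed molecules of the two sides at ωB97M-V/def2-TZVP//B3LYP-D3(BJ)/def2-SVP in the gas phase for the methylseleno member. The cyclopropyl member comes to a reaction energy of -64.1 kcal/mol in electronic energy between the separate, relaxed molecules of the two sides at ωB97M-V/def2-TZVP//B3LYP-D3(BJ)/def2-SVP in the gas phase for the cyclopropyl member.

How do the two barriers look at the level of the geometries? The barrier in electronic energy above the separated molecules at B3LYP-D3(BJ)/def2-SVP in the gas phase for the methylseleno member, -1.9 kcal/mol, is lower than that for the cyclopropyl member, 0.4 kcal/mol.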